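The bonds to be made in `N#Cc1cccc([C:5]#[N+:2][O-:8])c1.CC/[CH:7]=[CH:3]/C=O>>CC[C@@H:7]1[C:5](c2cccc(C#N)c2)=[N:2][O:8][C@H:3]1C=O` are C5-C7 and O8-C3, and no bond has to be broken outright. C5-N2 drops to a double bond. C7-C3 drops to a single bond. N2-O8 is drawn as a single bond on both sides of the equation. On the left, the nitrile oxide chain runs from C5 through N2 to O8, with a triple bond at C5-N2, a formal positive charge on N2 and a formal negative charge on O8. C5 carries an aryl ring whose cyano group stands meta to it. The second partner is an unsaturated aldehyde: C7 carries an ethyl group, C3 carries the formyl group, and C7-C3 is the double bond between them. The two terminal atoms of the chain, C5 and O8, are the ones that gain new partners, while N2 gains none. C5 pairs with C7 and O8 pairs with C3, so the oxygen of the chain lands on the carbon with the formyl group and the aryl-bearing carbon lands on the carbon with the ethyl group. Following the ring in the product gives C5, N2, O8, C3, C7 and back to C5: five atoms, with C5-N2 as the one double bond in it. Both formal charges are gone in the product as drawn, and C7 and C3 are now stereocentres. The cyano group, the formyl group and the ethyl group keep all their bonds. C5-C7 and O8-C3 form in the same step, and the calculation locates one saddle point for it. At the saddle point the reacting atoms form a ring of five atoms, and in this transition state the formyl group is turned s-cis to the reacting C7-C3 double bond. Energies are electronic, at B3LYP-D3(BJ)/def2-SVP; the barrier is counted from the complex of the two partners; each number in a solvent rests on single points at the gas-phase geometries and is set against the gas phase; 0.5 kcal/mol or less counts as about the same. The calculation gives this step a barrier of 16.1 kcal/mol in the gas phase. With the conductor-like model, acetonitrile lowers the barrier by 1.4 kcal/mol; toluene lowers it by 0.8 kcal/mol. With SMD, acetonitrile lowers the barrier by 1.2 kcal/mol; toluene lowers it by 0.1 kcal/mol: the second counts as about the same as in the gas phase. For toluene SMD leaves the barrier 0.7 kcal/mol above the conductor-like model's, the larger of the two gaps between the models. The charges are IAO charges. The labelled atoms are C5, N2 and O8 of the nitrile oxide chain and C7 and C3 of the double bond of the aldehyde, and at them C5-C7 and O8-C3 form, C5-N2 drops to a double bond and C7-C3 drops to a single bond. Signs aside, the labelled atoms bear 0.13 e less charge at the transition state than at the reactant end of the path. Take 100 steps computed alike whose labelled atoms bear over 0.10 e less charge, signs aside, at the transition state: acetonitrile in the conductor-like model lowers the barrier in 31 of them, leaves it about the same in 36 and raises it in 33; this step is among the 31 with the lower barrier; in SMD acetonitrile lowers this step's barrier.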